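`C[C:9]#[N+:6][CH2-:8].CCS[CH:7]=[CH2:5]>>CCS[C@H:7]1[C:9](C)=[N:6][CH2:8][CH2:5]1`

`[CH:9]#[N+:6][CH2-:8].CCS[CH:7]=[CH2:5]>>CCS[C@H:7]1[CH:9]=[N:6][CH2:8][CH2:5]1`

The pair shown is made of two reactions of a single class: from left to right as drawn, a 1,3-dipolar cycloaddition of a nitrile ylide to an alkene each time.

Both reactions have the same alkene on the left-hand side, `[CH2:5]=[CH:7]SCC`, with an ethylsulfanyl group on C7 and a methylene end at C5. Its partner is a nitrile ylide, in which N6 stands between the triple-bonded carbon C9 and the methylene carbon C8: `[CH2-:8][N+:6]#[C:9]C` in the methyl member and `[CH:9]#[N+:6][CH2-:8]` in the hydrogen member. The right-hand side of each reaction is one molecule, a five-membered ring of C5, C7, C9, N6 and C8. This ring has two new bonds, C9-C7 and C8-C5. No pair of atoms loses its bond: C7-C5 drops to a single bond, the triple bond between carbon and nitrogen becomes a double bond, and the formal charges of the ylide are gone. The changed group stands on C9 on both sides, directly on an atom of a new bond: a methyl group in the methyl member, a hydrogen atom in the hydrogen member.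

One definition serves both members: right-hand side less left-hand side, taken between the separate, relaxed molecules of the two sides; the reaction energies compared are electronic ones, for the gas phase; two reaction energies within 1.0 kcal/mol of each other are too close to call; otherwise the more negative one is named as the lower; structures are not part of the comparison: reactants and products are those optimised at B3LYP-D3(BJ)/def2-SVP for both levels. The reaction energies at M06-2X/def2-TZVP are -74.3 kcal/mol (the methyl member) and -73.1 kcal/mol (the hydrogen member); the difference comes to 1.2 kcal/mol, and the lower value belongs to the methyl member. For the reaction energy at ωB97M-V/def2-TZVP the calculation returns -77.9 kcal/mol for the methyl member and -76.2 kcal/mol for the hydrogen member: the methyl member is lower in reaction energy by 1.7 kcal/mol. Run the hydrogen member's reaction forwards and the methyl member's backwards, on paper: the energy of that exchange is the hydrogen member's reaction energy less the methyl member's. As the level changes, the methyl member's reaction energy shifts by -3.6 kcal/mol, the hydrogen member's by -3.1 kcal/mol; the difference reads +1.2 kcal/mol at M06-2X/def2-TZVP and +1.7 kcal/mol at ωB97M-V/def2-TZVP and so changes by 0.5 kcal/mol. In this class, where 149 pairs of 176 reactions are counted, by size, reaction energies shift by 3.7 kcal/mol in the median and differences change by 0.2 kcal/mol; eight in ten differences change by no more than 0.4 kcal/mol; a lower member can be named at M06-2X/def2-TZVP in 107 pairs: at ωB97M-V/def2-TZVP the same member is lower in 103, the other in none, and the call is too close in 4; this pair is part of that count. If a further pair from the class is to be judged, take the difference at ωB97M-V/def2-TZVP to be its value at M06-2X/def2-TZVP: within 0.4 kcal/mol of that value eight times out of ten; the lower member stays the lower in 103 of 107 pairs that can be ranked; single reaction energies are shifted at least twice as much, 3.7 kcal/mol against 0.2 kcal/mol in the median; the counts compare one setting with the other and give no verdict on either level. In this pair the difference changes by 0.5 kcal/mol, outside the rule's 0.4 kcal/mol; the ranking is the same both times: the methyl member lies lower at M06-2X/def2-TZVP and at ωB97M-V/def2-TZVP.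

How often such an estimate holds was counted on some computed cases of the class; for further cases it may hold less often.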